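`CC/[N:1]=[C:9](\C)[O:3][C:5](=O)COC(C)=O`

How much does the barrier for moving the carbonyl carbon C5 from O3 to N1 depend on the group that C5 carries?

The acetoxymethyl member reacts as `CC/[N:1]=[C:9](\C)[O:3][C:5](=O)COC(C)=O>>CC[N:1]([C:9](C)=[O:3])[C:5](=O)COC(C)=O`. The 4-cyanophenyl member starts from `CC/[N:1]=[C:9](\C)[O:3][C:5](=O)c1ccc(C#N)cc1` and ends as `CC[N:1]([C:9](C)=[O:3])[C:5](=O)c1ccc(C#N)cc1`. Both reactants have an ethyl group on N1 and a methyl group on C9. N1 is doubly bonded to C9, and C9 is joined through O3 to C5. As drawn, N1-C5 forms and O3-C5 breaks, while C9-O3 rises to a double bond and C9-N1 drops to a single bond.

One thing differs between the two: the group on C5, an acetoxymethyl group in one member and a 4-cyanophenyl group in the other. The exchange therefore sits directly on an atom that gains one bond and loses another. This leaves three questions. What happens to the barrier? What happens to the two bonds at C5 at the transition state? Where does each reaction end?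

The barrier comes next, and energies are given in electronic energy at ωB97M-V/def2-TZVP//B3LYP-D3(BJ)/def2-SVP in the gas phase and a barrier is counted from the reactant at its lowest located minimum, unless something else is named. For this pair, from the acetoxymethyl member to the 4-cyanophenyl member the barrier in electronic energy above the reactant at its lowest located minimum at ωB97M-V/def2-TZVP//B3LYP-D3(BJ)/def2-SVP in the gas phase goes up by 2.4 kcal/mol, from 18.3 kcal/mol to 20.7 kcal/mol.

Now the transition states, where the bond orders are of Wiberg's kind, in the IAO basis, at B3LYP-D3(BJ)/def2-SVP. The exchanged group stands on C5, so the bonds to ask about are the new one from N1 and the old one to O3. Has either come further than the other? In the calculation, O3-C5 and N1-C5 are about equally far along at the transition state of the acetoxymethyl member. The 4-cyanophenyl member gets the same question, and at the transition state of the 4-cyanophenyl member, O3-C5 and N1-C5 are about equally far along.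

Where on the path does the saddle point stand? For this step, the transition state is central in both members. How do the two compare bond by bond? Set side by side, the two members are about the same in the mean share of their change in bond order that the two forming and breaking bonds have made, the share of its change in bond order that N1-C5 has made, the share of its change in bond order that O3-C5 has made and the synchronicity, all at the transition state.

Each product has C5 on N1, and C9 has become a carbonyl carbon bearing O3. Between these end points, the reaction energy in electronic energy between the reactant and the product, each at its lowest located minimum at ωB97M-V/def2-TZVP//B3LYP-D3(BJ)/def2-SVP in the gas phase for the acetoxymethyl member, -18.0 kcal/mol, is lower than that for the 4-cyanophenyl member, -13.1 kcal/mol.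

Last comes the level used for the geometries, with its own pair of barriers: the barrier in electronic energy above the reactant at its lowest located minimum at B3LYP-D3(BJ)/def2-SVP in the gas phase for the acetoxymethyl member, 15.9 kcal/mol, is lower than that for the 4-cyanophenyl member, 19.9 kcal/mol.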